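The bonds to be made and broken stand in the reaction as drawn, `CC(C)(C)[CH:8]=[N+:9]=[N-:7].FC(F)(F)[C:2]#[CH:6]>>CC(C)(C)[C@@H:8]1[N:9]=[N:7][CH:6]=[C:2]1C(F)(F)F`: C8-C2 and N7-C6 are the two new bonds, and no bond breaks outright. As drawn, from left to right, this step is a 1,3-dipolar cycloaddition of a diazo compound to an alkyne.

The diazo compound is `CC(C)(C)[CH:8]=[N+:9]=[N-:7]`. Its carbon, C8, carries one hydrogen and a tert-butyl group and is joined by a double bond to N9. N9 bears the formal plus charge and is joined by a double bond to the end nitrogen, N7, which bears the formal minus charge. The chain of C8, N9 and N7 is the part of this molecule that takes part in the step, with C8 and N7 as its two ends.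

The alkyne is `FC(F)(F)[C:2]#[CH:6]`. Its triple bond joins C2 and C6. C2 carries the trifluoromethyl group, and C6 carries one hydrogen.

Each end of the chain bonds to one end of the alkyne. C8 bonds to C2, the carbon with the trifluoromethyl group, and N7 bonds to C6, the carbon with the hydrogen. C8-N9 drops to a single bond. C2-C6 drops from a triple to a double bond. N9-N7 is drawn double on both sides of the arrow.

The product, `CC(C)(C)[C@@H:8]1[N:9]=[N:7][CH:6]=[C:2]1C(F)(F)F`, is a five-membered ring with no formal charges, closed by the two new bonds. In it, C8 is a stereocentre, drawn with one configuration, and bears its hydrogen and the tert-butyl group.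

The geometries come from B3LYP-D3(BJ)/def2-SVP; the barriers, electronic energies in the gas phase, count from the separated molecules. At M06-2X/def2-TZVP this step's barrier is 9.4 kcal/mol, at ωB97M-V/def2-TZVP 8.2 kcal/mol: a move by -1.2 kcal/mol. For that change the class's median is -1.9 kcal/mol over 226 steps computed alike; eight of ten lie between -2.4 kcal/mol and -1.4 kcal/mol; this step lies over the upper end of that span. The barrier at M06-2X/def2-TZVP with the class's median added came within 0.5 kcal/mol of the barrier at ωB97M-V/def2-TZVP in eight of ten or more of these steps: allow for as much on a next step of the class. Held against this step: the sum, 7.5 kcal/mol, lies 0.7 kcal/mol from the barrier at ωB97M-V/def2-TZVP, 8.2 kcal/mol: outside the allowance.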